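How high is the barrier for this turn? I turn to the drawing. `[c:2]1([cH:7]ccc[c:5]1[Cl:1])-[c:6]1[c:8]2[CH2:3]NC(N(c2nc(NC)[n:9]1)c1c(cccc1Cl)Cl)=O` I look for the moving part and find it at once. C2-C6 joins a benzene ring to a pyrimidine ring. C2 sits in the benzene ring. C6 sits in the pyrimidine ring, and that ring carries a fused partner. What happens here is the passage of two linked aromatic rings through one plane. I check the atoms on each flank. Around C2-C6, C8 belongs to a fused ring, N9 is bare, C5 bears a chlorine and C7 bears a hydrogen. Going through the plane brings C5 past N9 and C7 past C8. The neural network potential OrbMol v2 yielded geometries and energies.

The forecaster, seeing only the drawing, began with the flanks of the ring carrying C6. It judged N9 small, a bare nitrogen with only a lone pair, and took the saturated carbon on C8 for an ortho alkyl group. It reasoned that this passage was the easier of the pair, with the chlorine kept away from the methylene, yet it still charged for H7 pressed against H3, with angles splaying at C6 and C2, and for Cl1 meeting the lone pair of N9. It allowed a little relief from electron density flowing into the electron-poor pyrimidine ring, and some further relief from the fused ring puckering to bend the methylene aside. At the minimum it pictured the chlorine and the methylene holding the rings well twisted, with the chlorine on the nitrogen side. From these reasons it settled on a modest barrier.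

I open the calculation. The potential stands in for ωB97M-V in def2-TZVPD. I start with the shape. The angle between the two ring planes reads 5° at the top of the barrier, against about 70° in the starting form and about 70° in the final form. The torsion angle C5-C2-C6-C8 measures -174° at the top of the barrier. I look at the contacts next. At the top of the barrier, where C5 meets N9, Cl1···N9 is down to 2.79 Å. At the top of the barrier, where C7 meets C8, H7···H3 is down to 1.81 Å. I check the framework as well. At the top of the barrier the angle C2-C6-C8 comes to 126°; it is 121° in the starting form and 121° in the final form. C2-C6 stands at 1.51 Å at the top of the barrier, against 1.49 Å in the starting form and 1.49 Å in the final form. I come back to my question. The scale is gas-phase electronic energy, from the starting minimum. The path crosses a saddle point 14.8 kcal/mol above the start. One initial conformer underlies the barrier. The end lies at 0.0 kcal/mol against the start, which counts as level. Now I read the verdicts on the forecast. On the barrier the forecaster named 7.0 kcal/mol, which is 7.8 kcal/mol too low. For the twist at the start the guess came to 60°, about 10° too narrow. I mark the edge of this result. The passage with C5 facing C8 was not computed.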